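Look at the two neighbouring carbons in `C[O:9][C@:7](C)(O)[C:4](C)(O)[OH:8]>>C[O:9][C@@:4](C)(O)[C:7](C)(O)[OH:8]`: C7 carries a methoxy group through O9, and C4 carries two hydroxyl groups, one of them through O8. In this step, as in every member of its class, two carbon-oxygen bonds form and two carbon-oxygen bonds break; the members are steps that start from one molecule, all from two public data sets and recomputed here. The class takes in which changing bonds share an atom and leaves out all else in a structure; in size the members go up to 9 non-hydrogen atoms.

What is the reactant? It is a chain of four carbons with its oxygens on the two inner carbons, C7 and C4, and these two are bonded to each other. Each of them also bears a methyl group, and C7 has a hydroxyl group of its own, so neither carbon carries a hydrogen. Which atom is the stereocentre? In the reactant it is C7, which holds four different groups; in the product it is C4. Which bonds break? C7-O9 breaks, which takes the methoxy oxygen off C7, and C4-O8 breaks, which takes one hydroxyl oxygen off C4. What is new in the product? C4-O9 forms, and C4 now bears the methoxy group beside one hydroxyl group and its methyl group; C7-O8 forms, and C7 now bears two hydroxyl groups beside its methyl group. And at the saddle point? There you have C4, O8, C7 and O9, the reacting atoms, in a ring of four atoms.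

Both barriers are electronic energies in the gas phase, counted from the minimum at the reactant end of the path, on geometries from B3LYP-D3(BJ)/def2-SVP. The barrier of this step: 78.1 kcal/mol at B3LYP-D3(BJ)/def2-SVP; 83.3 kcal/mol at ωB97M-V/def2-TZVP; the move, +5.2 kcal/mol. Among the 127 steps of its class computed alike the median move is +3.4 kcal/mol; between +0.9 kcal/mol and +5.3 kcal/mol lie eight of ten: this step lies inside that span. An estimate for a next step of the class computed alike: its barrier at B3LYP-D3(BJ)/def2-SVP and the class's median on top, 2.5 kcal/mol either way, for the barrier at ωB97M-V/def2-TZVP; eight of ten or more of the counted steps bear that out. With nothing added this step's barriers at B3LYP-D3(BJ)/def2-SVP and at ωB97M-V/def2-TZVP lie 5.2 kcal/mol apart; the class's median added gives a sum of 81.5 kcal/mol, 1.8 kcal/mol away: within the allowance. This step is one of the 127 steps counted.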